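Let us begin at the reactant end of the path, before any bond has started to change. You have the whole step in one line: `C/[N+:9]([CH2-:1])=[CH:7]\C#N.CC(=O)N[CH:4]=[CH2:8]>>CC(=O)N[C@H:4]1[C@@H:7](C#N)[N:9](C)[CH2:1][CH2:8]1`. Two separate molecules stand on the left, and one molecule stands on the right. The step drawn here, read from left to right, is a 1,3-dipolar cycloaddition of an azomethine ylide to an alkene.

Now take the partners one at a time. What is the ylide? It is `C/[N+:9]([CH2-:1])=[CH:7]\C#N`, and its reacting part is a chain of three atoms: C1, N9 and C7. C1 is a methylene end, and it carries the formal negative charge as drawn. N9 carries the formal positive charge, and it also bears a methyl group. C7 is double bonded to N9, and it bears one hydrogen and a cyano group.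

And the alkene? It is `CC(=O)N[CH:4]=[CH2:8]`. C8 is its methylene end, with two hydrogens and no other group. C4 bears one hydrogen and the nitrogen of an acetamido group, so that nitrogen stands right next to a reacting carbon.

Which bonds have to change? Two bonds form. C7-C4 forms between the carbon with the cyano group and the carbon with the acetamido group. C1-C8 forms between the two methylene ends. C4-C8 drops to a single bond.

What do you get on the right? The product `CC(=O)N[C@@H:4]1[CH2:8][CH2:1][N:9](C)[C@@H:7]1C#N` holds a five-membered ring with one nitrogen in it. Walk round that ring and you meet N9, C1, C8, C4, C7, and then N9 again. N9 now has three single bonds, to C1, to C7 and to its methyl group, and the formal charges of the ylide are gone. The cyano group stays on C7, the acetamido group stays on C4, and the methyl group stays on N9. The cyano and acetamido groups therefore sit on neighbouring ring carbons, and C1 and C8 are neighbouring methylene groups of the ring. C4 and C7 each carry one hydrogen, and the product as drawn has a defined configuration at both.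

Between these two ends lies a saddle point of endo shape. How far along the path does it stand?

A bond's progress is the share made of its change in Wiberg bond order from end to end of the path; the energies, electronic, in the gas phase, at B3LYP-D3(BJ)/def2-SVP, count from the complex of the two partners. 7.2 kcal/mol is the barrier, -36.9 kcal/mol the reaction energy. The saddle point has C7-C4 at 2.61 Å (bond order 0.20) and C1-C8 at 2.21 Å (bond order 0.37). The 258 steps of its class, computed alike, have a median of 27% for how far the two forming bonds have come at the saddle point, and eight of ten lie between 20% and 30%; here it is 28% on the mean: this step lies inside that span. Halved at the median of their reaction energies, -43.0 kcal/mol, these steps show a median of 26% at the saddle points of the more downhill half and of 27% in the other half: within a point of each other: in this class the two halves do not part; this step is of the less downhill half. Three classes computed alike, in the order of their median reaction energies, each with that median and with the median of how far the bonds have come at its saddle points: this step's class, 258 steps: -43.0 kcal/mol, 27%; a 1,3-dipolar cycloaddition of an azimine to an alkene, 45 steps: -26.9 kcal/mol, 39%; a loss of dihydrogen from a cyclohexa-1,4-diene to an arene, 45 steps: -3.4 kcal/mol, 47%. Eight of ten or more of the steps of this step's class keep within 7 points of its median; allow for as much on a next step of the class. For steps of this kind the more reliable ωB97M-V/def2-TZVP puts the reaction energy about 9 kcal/mol lower than B3LYP-D3(BJ)/def2-SVP does, which would make it about -46 kcal/mol for this step. At ωB97M-V/def2-TZVP the median reaction energy for this step's class would be about -52 kcal/mol in place of -43.0 kcal/mol.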